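A: What happens to the four-membered ring in this step?

B: Which bond gives way, and how long is it at the saddle point? Start from the drawing: `CC(C)O[C@H:3]1[CH2:5][C:8](c2ccccc2)=[N:6]1>>CC(C)O/[CH:3]=[N:6]/[C:8](c1ccccc1)=[CH2:5]`. As drawn, from left to right, this step is a four-electron ring opening of a 1-azetine.

The drawn ring has four atoms. C3 carries the isopropoxy group and a hydrogen, C8 carries the phenyl group, and C5 is a methylene joined to both. N6 is doubly bonded to C8 and singly bonded to C3. Compare the two sides: C5-C3 breaks, C5-C8 rises to a double bond, N6-C3 rises to a double bond, and C8-N6 drops to a single bond. That leaves three questions. How long is the breaking bond at the saddle point? Do C5-C8, N6-C3 and C8-N6 change along with it? Does either end of the breaking bond pick up charge on the way?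

Take the length of the breaking bond. The optimised structures have C5-C3 at 1.57 Å at the reactant end of the path and C5-C3 at 2.05 Å at the transition state. The bond orders are of Wiberg's kind, in the IAO basis and the charges are IAO charges, at B3LYP-D3(BJ)/def2-SVP. C5-C3 has made 47% of its change in bond order at the transition state, with a C5-C3 bond order of 0.53. The saddle point also has a C5-C8 bond order of 1.28, an N6-C3 bond order of 1.23 and a C8-N6 bond order of 1.50.

Now the two ends of the breaking bond. For C5 the calculation has -0.32 e on C5 at the reactant end of the path and -0.40 e on C5 at the transition state. For C3 it has 0.21 e on C3 at the reactant end of the path and 0.23 e on C3 at the transition state.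

Where does the saddle point lie between the two sides? The saddle point is central, and along the path the bonds change in one stage.

How high is it? For the energies, the level is ωB97M-V/def2-TZVP//B3LYP-D3(BJ)/def2-SVP in the gas phase and the energies are given in electronic energy, unless something else is named; a barrier is counted from the reactant at its lowest located minimum. The climb comes out as a barrier of 24.2 kcal/mol in electronic energy above the reactant at its lowest located minimum at ωB97M-V/def2-TZVP//B3LYP-D3(BJ)/def2-SVP in the gas phase.

Where does the step end? The open-chain product comes with a reaction energy in electronic energy between the separate, relaxed molecules of the two sides at ωB97M-V/def2-TZVP//B3LYP-D3(BJ)/def2-SVP in the gas phase that comes to -9.5 kcal/mol.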